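`COC(=O)OC[C@:2]1([N:5](C)C)[N:8]=[N:9]1`

Notes for later. The reacting carbon C2 carries two groups beyond its ring: the dimethylamino group through N5, and a methylene whose oxygen leads on to a methyl carbonate. The reaction as drawn: `COC(=O)OC[C@:2]1([N:5](C)C)[N:8]=[N:9]1>>COC(=O)OC[C:2][N:5](C)C.[N:8]#[N:9]`. As drawn, from left to right, this step is a loss of dinitrogen from a diazirine to a carbene. The reactant holds a three-membered ring of one carbon and two nitrogens. C2 is that carbon, with four bonds: one each to N8, N9, N5 and the methylene. N8 and N9 are joined to each other by a double bond and bear nothing beyond C2. N5 has its two methyl groups and C2, and no hydrogen stands on C2 or N5. No formal charge is drawn on either side. Two bonds break, C2-N8 and C2-N9, and the ring is gone. N8 and N9 leave as a separate molecule of dinitrogen, now joined by a triple bond. C2 now bears two bonds, to N5 and to the methylene, and is the carbene carbon of the product. Both barriers are electronic energies in the gas phase, counted from the reactant at its lowest located minimum, on geometries from B3LYP-D3(BJ)/def2-SVP. Between M06-2X/def2-TZVP and ωB97M-V/def2-TZVP this step's barrier moves by -1.9 kcal/mol: from 19.4 kcal/mol to 17.5 kcal/mol. The class's own record, 57 steps computed alike: a median move of -2.1 kcal/mol, eight of ten from -2.4 kcal/mol to -1.8 kcal/mol: this step lies inside that span. An estimate for a next step of the class computed alike: its barrier at M06-2X/def2-TZVP and the class's median on top, 0.3 kcal/mol either way, for the barrier at ωB97M-V/def2-TZVP; eight of ten or more of the counted steps bear that out. This step's own barriers, 19.4 kcal/mol at M06-2X/def2-TZVP and 17.5 kcal/mol at ωB97M-V/def2-TZVP, differ by 1.9 kcal/mol; with the median added the sum reads 17.3 kcal/mol and misses by 0.2 kcal/mol: within the allowance. This step is itself among the 57 steps counted.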